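Question: how does the open chain `C/[CH:6]=[C:2](O)/[N:5]=[C:3](\C)O` close to the four-membered ring of `C[C@@H:6]1[C:2](O)=[N:5][C@@:3]1(C)O`, where on the path does the transition state lie, and how high is the barrier?

Answer. Begin with the groups on the reacting atoms. C6 is the outer carbon of the carbon-carbon double bond; it bears a methyl group and one hydrogen. Its neighbour C2 carries a hydroxyl group and is joined by a single bond to N5. N5 is doubly bonded to C3, and C3 bears a methyl group and a hydroxyl group of its own. The four labelled atoms thus make a chain C6, C2, N5, C3 with a double bond at each end and a single bond in the middle.

Now the product. C3 and C6, the two ends of the chain, are joined, so a ring of four atoms has closed, and the reacting atoms make up that same ring in the transition state. C3-C6 forms. C2-C6 drops to a single bond. C2-N5 rises to a double bond. C3-N5 drops to a single bond. Both C3 and C6 become stereocentres, each with four different neighbours.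

Three things are open. How far apart are the two chain ends where the bonds start to change, and what is the energy there? Where on the path does the transition state lie? What is the height of the barrier?

Two conventions are needed for the answers: by bond order is meant the Wiberg bond order in the IAO basis, by charge the IAO charge, and unless something else is named, an energy here is an electronic energy at B3LYP-D3(BJ)/def2-SVP in the gas phase, and a barrier is counted from the minimum at the reactant end of the path.

The place to look near the reactant end is the gap between the two chain ends: at 3% of the stretch of the path in which the bonds change the electronic energy at B3LYP-D3(BJ)/def2-SVP in the gas phase is 22.4 kcal/mol above the minimum at the reactant end of the path, with C3-C6 at 2.53 Å (bond order 0.10).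

Next comes the position of the saddle point. The calculation finds that the transition state lies at 48% of the stretch of the path in which the bonds change, and judged by how far the bond changes have come, the transition state is central. How far has the new bond come by then? For the ring-closing bond the calculation gives that C3-C6 reaches half of its change at 50% of the stretch of the path in which the bonds change. As for the form of the profile, the path has a single stage.

Now the height of the saddle point. The calculation gives a barrier of 33.7 kcal/mol in electronic energy above the minimum at the reactant end of the path at B3LYP-D3(BJ)/def2-SVP in the gas phase. On the same geometries, the second calculation gives a barrier of 32.5 kcal/mol in electronic energy above the minimum at the reactant end of the path at ωB97M-V/def2-TZVP//B3LYP-D3(BJ)/def2-SVP in the gas phase.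

What remains is the product end, where the thing to look at is again the distance between the two former chain ends, now neighbours in the ring: at 98% of the stretch of the path in which the bonds change the electronic energy at B3LYP-D3(BJ)/def2-SVP in the gas phase is 18.3 kcal/mol above the minimum at the reactant end of the path, with C3-C6 at 1.67 Å (bond order 0.87).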